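`COC(=O)c1ccc([C@@H:9]([F:8])[CH2:5][SiH3:3])cc1`

Let us stand at the board and look at C9, the one position that varies here. Seven groups are tried on it: 4-(methoxycarbonyl)phenyl, 3-fluorophenyl, pentafluorophenyl, 4-pyridyl, tert-butyl, 2-fluorophenyl and 4-(trifluoromethyl)phenyl. We draw the 4-(methoxycarbonyl)phenyl member as our model: `COC(=O)c1ccc([C@@H:9]([F:8])[CH2:5][SiH3:3])cc1>>COC(=O)c1ccc([CH:9]=[CH2:5])cc1.[F:8][SiH3:3]`. The chain is short. C9 carries F8, one hydrogen and the varied group, and it is bonded to the methylene carbon C5, which in turn carries Si3 with its three hydrogens.

Now we read the change off the drawing. Si3-F8 forms, Si3-C5 breaks and C9-F8 breaks, and C5-C9 rises to a double bond. So one bond forms and two break, and F8 ends up on silicon. The products in this member are `[CH2:5]=[CH:9]c1ccc(C(=O)OC)cc1` and `[F:8][SiH3:3]`. All seven members share this change, and C5 and Si3 carry the same atoms in every one of them.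

What differs, then, is what hangs on C9, and we can sort that as drawn. Six of the seven groups are six-membered rings. The seventh, in `CC(C)(C)[C@@H:9]([F:8])[CH2:5][SiH3:3]`, is an open chain, and there a carbon bearing three methyl groups is bonded to C9. Each ring is joined to C9 through a ring carbon, and the rings then differ by what stands where. In `Fc1ccccc1[C@@H](F)C[SiH3]` a fluorine stands on the ring carbon next to the point of attachment, and in `Fc1cccc([C@H](F)C[SiH3])c1` it stands one carbon further on. In `Fc1c(F)c(F)c([C@@H](F)C[SiH3])c(F)c1F` all five remaining ring carbons carry fluorine. Three members have their distinguishing feature straight across the ring from the point of attachment: the ester group in our model, the trifluoromethyl group in `F[C@H](C[SiH3])c1ccc(C(F)(F)F)cc1`, and a ring nitrogen in `F[C@@H](C[SiH3])c1ccncc1`.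

So we have three questions on the board. How high is the barrier for each group? Which other quantity changes from member to member along with it? And what does the saddle point look like in terms of its bonds?

Barriers are counted from the reactant at its lowest located minimum; unless something else is named they are given in electronic energy, in the gas phase, at ωB97M-V/def2-TZVP//B3LYP-D3(BJ)/def2-SVP. We begin with the open-chain group, and the lowest barrier in electronic energy above the reactant at its lowest located minimum at ωB97M-V/def2-TZVP//B3LYP-D3(BJ)/def2-SVP in the gas phase in the series is 29.6 kcal/mol, for the tert-butyl member. Across the seven members the calculation finds a range of 2.6 kcal/mol between the lowest and the highest value of the barrier in electronic energy above the reactant at its lowest located minimum at ωB97M-V/def2-TZVP//B3LYP-D3(BJ)/def2-SVP in the gas phase in the series.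

Now we set the rings side by side in pairs. We start with the ring carrying five fluorines and the ring carrying a nitrogen: the barrier in electronic energy above the reactant at its lowest located minimum at ωB97M-V/def2-TZVP//B3LYP-D3(BJ)/def2-SVP in the gas phase for the pentafluorophenyl member, 32.2 kcal/mol, and that for the 4-pyridyl member, 31.5 kcal/mol, are about the same. Next we place a ring fluorine beside the trifluoromethyl group: the barrier in electronic energy above the reactant at its lowest located minimum at ωB97M-V/def2-TZVP//B3LYP-D3(BJ)/def2-SVP in the gas phase for the 2-fluorophenyl member, 30.8 kcal/mol, and that for the 4-(trifluoromethyl)phenyl member, 30.7 kcal/mol, are about the same. The last pair brings in our model: the barrier in electronic energy above the reactant at its lowest located minimum at ωB97M-V/def2-TZVP//B3LYP-D3(BJ)/def2-SVP in the gas phase for the 4-(methoxycarbonyl)phenyl member, 31.0 kcal/mol, and that for the 3-fluorophenyl member, 30.7 kcal/mol, are about the same.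

We write the reaction energies on the board next, one quantity at a time. The tert-butyl group comes with a reaction energy of -11.4 kcal/mol in electronic energy between the separate, relaxed molecules of the two sides at ωB97M-V/def2-TZVP//B3LYP-D3(BJ)/def2-SVP in the gas phase for the tert-butyl member. The ring with a fluorine next to the point of attachment has a reaction energy of -13.6 kcal/mol in electronic energy between the separate, relaxed molecules of the two sides at ωB97M-V/def2-TZVP//B3LYP-D3(BJ)/def2-SVP in the gas phase for the 2-fluorophenyl member. Its neighbour with the fluorine one carbon further on has a reaction energy of -14.2 kcal/mol in electronic energy between the separate, relaxed molecules of the two sides at ωB97M-V/def2-TZVP//B3LYP-D3(BJ)/def2-SVP in the gas phase for the 3-fluorophenyl member. Our model stands at a reaction energy of -14.2 kcal/mol in electronic energy between the separate, relaxed molecules of the two sides at ωB97M-V/def2-TZVP//B3LYP-D3(BJ)/def2-SVP in the gas phase for the 4-(methoxycarbonyl)phenyl member. The trifluoromethyl group brings a reaction energy of -15.0 kcal/mol in electronic energy between the separate, relaxed molecules of the two sides at ωB97M-V/def2-TZVP//B3LYP-D3(BJ)/def2-SVP in the gas phase for the 4-(trifluoromethyl)phenyl member. The ring nitrogen comes with a reaction energy of -15.0 kcal/mol in electronic energy between the separate, relaxed molecules of the two sides at ωB97M-V/def2-TZVP//B3LYP-D3(BJ)/def2-SVP in the gas phase for the 4-pyridyl member. The ring with five fluorines has a reaction energy of -15.1 kcal/mol in electronic energy between the separate, relaxed molecules of the two sides at ωB97M-V/def2-TZVP//B3LYP-D3(BJ)/def2-SVP in the gas phase for the pentafluorophenyl member.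

Does the reaction energy go along with the barrier here?

Among the seven members, in every pair that differs in both, the lower barrier in electronic energy above the reactant at its lowest located minimum at ωB97M-V/def2-TZVP//B3LYP-D3(BJ)/def2-SVP in the gas phase goes with the higher reaction energy between the separate, relaxed molecules of the two sides; in three further pairs the barrier differs though the reaction energy does not.

We turn now to the saddle point itself. By bond order is meant the Wiberg bond order in the IAO basis, at B3LYP-D3(BJ)/def2-SVP. The transition state is central in all seven members.

How far has each bond come? We take the open-chain group: Si3-F8 has made 49% of its change in bond order at the transition state of the tert-butyl member, Si3-C5 has made 40% of its change in bond order, and C9-F8 has made 68% of its change in bond order. Between the two bonds that break, at the transition state of the tert-butyl member, Si3-C5 is less advanced than C9-F8.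

We put the ring with five fluorines beside it: Si3-F8 has made 48% of its change in bond order at the transition state of the pentafluorophenyl member, Si3-C5 has made 38% of its change in bond order, and C9-F8 has made 65% of its change in bond order. For the same two bonds, at the transition state of the pentafluorophenyl member, Si3-C5 is less advanced than C9-F8.

How evenly do the bonds change in these two members? The open-chain group has a synchronicity of 0.85 at the transition state of the tert-butyl member, and the ring with five fluorines has a synchronicity of 0.85 at the transition state of the pentafluorophenyl member.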